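The trifluoroacetyl member is `C[C:8]1(C)[CH:2]=[CH:6][CH:9]=[C:3](C(=O)C(F)(F)F)[S:5]1>>C[C:8](C)=[CH:2]/[CH:6]=[CH:9]\[C:3](C(=O)C(F)(F)F)=[S:5]` and the ethoxy member is `CCO[C:3]1=[CH:9][CH:6]=[CH:2][C:8](C)(C)[S:5]1>>CCO[C:3](/[CH:9]=[CH:6]\[CH:2]=[C:8](C)C)=[S:5]`.

The two reactions shown share their class: either one, taken from left to right as drawn, is a six-electron ring opening of a 2H-thiopyran, in which the bond from sulfur to the saturated ring carbon breaks, to an open-chain thiocarbonyl compound with a cis middle double bond.

Single change between the two: the group on C3, which is trifluoroacetyl in the trifluoroacetyl member, bonded through its carbonyl carbon, and ethoxy in the ethoxy member, bonded through its oxygen. The left-hand side of either reaction is a ring of six atoms, one of them sulfur. C8, the saturated ring carbon, carries two methyl groups and closes the ring through its bond to S5; the ring double bonds are C2-C6 and C9-C3. The right-hand side is an open chain, with a thiocarbonyl group at one end and the two methyl groups on C8 at the other. The bond changes are the same for both members. S5-C8 breaks. S5-C3, C8-C2 and C6-C9 each rise to a double bond, while C2-C6 and C9-C3 each drop to a single bond. On the left-hand side the changed group sits on C3, an atom whose bonds change, next to S5 and two bonds from C8 by way of S5. On the right-hand side it sits on the same atom, now the thiocarbonyl carbon, and C8 lies four bonds away along the chain.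

Only the level changes; the reaction energies stay electronic and in the gas phase; either member's reaction energy is a difference between the reactant and the product, each at its lowest located minimum: right-hand side less left-hand side; at neither level is a structure relaxed again: reactants and products stand as optimised at B3LYP-D3(BJ)/def2-SVP; which member has the lower, that is the more negative, reaction energy is said only for differences above 1.0 kcal/mol. At B3LYP-D3(BJ)/def2-SVP, 17.2 kcal/mol is computed as the reaction energy of the trifluoroacetyl member, -1.3 kcal/mol as that of the ethoxy member, so that the ethoxy member lies 18.5 kcal/mol lower. At B3LYP-D3(BJ)/def2-TZVP the reaction energy of the trifluoroacetyl member is 17.0 kcal/mol and that of the ethoxy member -0.9 kcal/mol: the ethoxy member is lower in reaction energy by 17.9 kcal/mol. The difference, the ethoxy member's reaction energy less the trifluoroacetyl member's, is itself a reaction energy: that of a formal exchange, the ethoxy member's reaction run forwards and the trifluoroacetyl member's run backwards. The step from B3LYP-D3(BJ)/def2-SVP to B3LYP-D3(BJ)/def2-TZVP changes the reaction energy of the trifluoroacetyl member by -0.2 kcal/mol and that of the ethoxy member by +0.4 kcal/mol; with its sign, the difference is -18.5 kcal/mol before and -17.9 kcal/mol after the change, 0.6 kcal/mol apart. From 242 reactions of this class 263 pairs were formed and counted: 0.4 kcal/mol is the median size of a difference's change, 0.6 kcal/mol that of a reaction energy's shift; in eight pairs out of ten the change is 0.7 kcal/mol or less; 222 pairs can be ranked at B3LYP-D3(BJ)/def2-SVP, and at B3LYP-D3(BJ)/def2-TZVP the ranking is unchanged in 216, reversed in none and lost, as too close, in 6; this pair is part of that count. If a further pair from the class is to be judged, no correction is applied: the difference at B3LYP-D3(BJ)/def2-SVP is taken over at B3LYP-D3(BJ)/def2-TZVP, and eight times out of ten that misses by 0.7 kcal/mol or less; the lower member stays the lower in 216 of 222 pairs that can be ranked; for a single reaction energy the median shift is 0.6 kcal/mol, above the difference's 0.4 kcal/mol yet under two times that; the 0.7 kcal/mol reflects how the differences scatter, not how accurate either level is. This pair: a change of 0.6 kcal/mol in the difference, within the 0.7 kcal/mol that covers eight pairs in ten; the ethoxy member stays the lower member, at B3LYP-D3(BJ)/def2-SVP and at B3LYP-D3(BJ)/def2-TZVP.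

How often such an estimate holds was counted on some computed cases of the class; for further cases it may hold less often.

The reaction energies are better taken from ωB97M-V/def2-TZVP, which on the same geometries gives +23.7 kcal/mol for the trifluoroacetyl member and +5.5 kcal/mol for the ethoxy member. In electronic energy the step for the ethoxy member is therefore uphill, not downhill.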